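`C[C@@](O)(C(=O)[N:4]1[CH2:5][CH2:3][N:1]([c:6]2ccccn2)[CH2:2][CH2:7]1)C(F)(F)F`

A piperazine ring and a pyridine ring make up the core of this molecule, joined by a single bond from the ring nitrogen N1 to C6, the pyridine carbon beside the pyridine nitrogen. Here it is: `C[C@@](O)(C(=O)[N:4]1[CH2:5][CH2:3][N:1]([c:6]2ccccn2)[CH2:2][CH2:7]1)C(F)(F)F`. The opposite piperazine nitrogen, N4, carries an amide carbonyl, and that carbonyl leads on to a stereogenic carbon bearing a methyl group, a hydroxyl group and a trifluoromethyl group. No bond forms or breaks: this is a piperazine ring moving out of its chair. The moving part is the whole ring, walked round as C7-C2-N1-C3-C5-N4, with the pyridine hanging from N1 and the acyl group hanging from N4. The pairs C2-C7 and C3-C5 are bare methylene links, and the ring carries those two substituents through the whole motion. Both geometries and energies were taken from a neural network potential named OrbMol v2. The drawing leaves several things open. What shape does the ring reach at the far end of this step? Does the ring pucker deeper along the way, or only at the end? Does N4, tied to its carbonyl, go pyramidal at any stage? Does the pyridine sit still on N1 while the ring moves? And how high is the climb? Take the shape first. The ring begins as a chair and finishes as a twist-boat. The ring's puckering amplitude is 0.55 Å in the chair, 0.53 Å in the transition state and 0.72 Å in the twist-boat. At the saddle point the angle sum at N4 comes to 360°; it is about 360° in the chair and about 360° in the twist-boat. A turn about N1-C6 comes with the motion. The potential approximates ωB97M-V in def2-TZVPD. Now for the climb, read from the chair. The zero is the starting minimum, in gas-phase electronic energy. The ring passes over a saddle point 7.3 kcal/mol above the start. A single starting conformer lies behind the barrier. The end lies 1.9 kcal/mol above the start. The twist-boat faces 5.4 kcal/mol for the reverse step. This is the first leg of a ring inversion; the way on to the other chair was not computed.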